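`CC(=O)[C:9]#[N+:7][O-:6].C[C@H](Br)[CH:3]=[O:8]`

C9-O8 and O6-C3 are the two bonds that have to form in `CC(=O)[C:9]#[N+:7][O-:6].C[C@H](Br)[CH:3]=[O:8]>>CC(=O)[C:9]1=[N:7][O:6][C@H:3]([C@H](C)Br)[O:8]1`.

The step drawn here, read from left to right, is a 1,3-dipolar cycloaddition of a nitrile oxide to a carbonyl group.

Which drawn bonds give up order to make room for them? The triple bond C9-N7 drops to a double bond, and the carbonyl bond O8-C3 drops to a single bond.

What do the two molecules bring to the reacting atoms? In the nitrile oxide, C9 bears an acetyl group, N7 carries the formal positive charge, and O6, bonded to N7, carries the formal negative charge. In the aldehyde, C3 bears one hydrogen and a stereocentre that carries bromine, a methyl group and a hydrogen.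

What is new in the product? A ring of five atoms now joins C9, N7, O6, C3 and O8, and the formal charges are gone. C9 bears two ring neighbours and the acetyl group. C3 is a new stereocentre, bearing both ring oxygens, its hydrogen and the bromine-carrying carbon.

In this class two molecules meet at the saddle point; its barriers here are measured from the separated molecules, at B3LYP-D3(BJ)/def2-SVP, gas phase, on that level's own geometries and harmonic frequencies. At absolute zero the vibrations still hold energy, the zero-point energy; its change up to the saddle point corrects the electronic barrier. With zero-point energy the barrier of this step reads 8.1 kcal/mol, in electronic energy 7.1 kcal/mol: they differ by the correction, +1.0 kcal/mol. Counted over 69 of the class's steps, the correction has a median of +1.0 kcal/mol; the middle four fifths reach from +0.7 kcal/mol to +1.7 kcal/mol; the step told here lies inside that range. For a further step of the class: its electronic barrier plus 1.0 kcal/mol, margin 0.7 kcal/mol: enough in at least four of five counted steps. Here: 7.1 kcal/mol plus 1.0 kcal/mol makes 8.1 kcal/mol, against 8.1 kcal/mol computed: 0.0 kcal/mol apart, inside the margin.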